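What happens, bond by bond, in the step `CCC[NH2+:7][BH3-:6].C[C@@H](Br)[CH:9]=[O:2]>>CCC[NH:7][BH2:6].C[C@@H](Br)[CH2:9][OH:2]`, and how high is its barrier?

On the left, the boron atom B6 carries H6 and two further hydrogens, and it is bonded to the nitrogen atom N7. Besides B6, N7 carries H7, one further hydrogen and a propyl group. In the second molecule, the carbonyl carbon C9 is doubly bonded to O2 and carries one hydrogen. Its other neighbour is a carbon that bears bromine and a methyl group.

The step drawn here, read from left to right, is a transfer of two hydrogens from an amine borane to a carbonyl group. Partner A is `[BH3-:6][NH2+:7]CCC`, which bears H6, H7, B6 and N7, and partner B is `C[C@@H](Br)[CH:9]=[O:2]`, which bears O2 and C9. As drawn, H7-O2 and H6-C9 must form, H7-N7 and B6-H6 must break, and C9-O2 drops to a single bond.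

The forecaster reasoned that the step would need no charged intermediate, and that this should keep the barrier down. The forecaster judged C9 to be unhindered and electrophilic because it carried a hydrogen rather than an alkyl group. The bromine near C9 was expected to make C9 a better hydride acceptor and to lower the barrier further. The forecaster assumed that the two effects of the propyl group on N7 would roughly cancel. The forecaster pictured O2 as only beginning to pull H7 away at the transition state, with H7-N7 somewhat stretched and H7-O2 still long. It reasoned that bond order would fall steeply with distance, so that the breaking H7-N7 would be further along than the forming H7-O2.

How long are the four bonds at the saddle point? The optimised structure has 1.41 Å for H7-O2 and 1.36 Å for H6-C9 and 1.12 Å for H7-N7 and 1.39 Å for B6-H6 at the transition state. For the new bond on oxygen, the forecast of 1.55 Å for H7-O2 proved 0.14 Å too long. The forecast of 1.12 Å for H7-N7 proved exactly right, which counts as a hit. This structure has a single imaginary frequency of 472i cm-1, and the path runs in one stage.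

How far has each bond come? Here the charges are IAO charges and the bond orders are of Wiberg's kind, in the IAO basis, at B3LYP-D3(BJ)/def2-SVP. Around H7, H7-O2 has made 29% of its change in bond order at the transition state, and H7-N7 has made 28% of its change in bond order. The blind forecast that H7-N7 would be further along than H7-O2 at the transition state does not hold: at the transition state, H7-O2 and H7-N7 are about equally far along. Along the path H7-O2 and H7-N7 change together.

Now the hydrogen that moves from boron to carbon. At B6 and C9, B6-H6 has made 49% of its change in bond order at the transition state, and H6-C9 has made 47% of its change in bond order. At the transition state, B6-H6 and H6-C9 are about equally far along. On average the four forming and breaking bonds stand at 38% of their change in bond order at the transition state, and the saddle point is early.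

Which partner gives electrons? Partner A has given up 0.31 e of charge at the transition state, and partner B has taken up 0.31 e of charge at the transition state.

Now the energies. The setting, unless another is named: enthalpy, ωB97M-V/def2-TZVP//B3LYP-D3(BJ)/def2-SVP, the gas phase, with a barrier measured from the separated molecules. The calculation gives a 1.8 kcal/mol barrier at ωB97M-V/def2-TZVP//B3LYP-D3(BJ)/def2-SVP in the gas phase, in enthalpy, above the separated molecules. The blind forecast of 22.0 kcal/mol for the barrier in enthalpy above the separated molecules at ωB97M-V/def2-TZVP//B3LYP-D3(BJ)/def2-SVP in the gas phase proved 20.2 kcal/mol too high. The same transition state carries an 8.3 kcal/mol barrier at ωB97M-V/def2-TZVP//B3LYP-D3(BJ)/def2-SVP in the gas phase, in enthalpy, above the complex of the two partners.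

What does it cost to bend each partner into shape? The electronic distortion energy of partner A at B3LYP-D3(BJ)/def2-SVP in the gas phase, 18.5 kcal/mol, and that of partner B, 18.6 kcal/mol, are about the same. Against that cost stands an electronic interaction energy of -40.8 kcal/mol between the two distorted partners at the transition state at B3LYP-D3(BJ)/def2-SVP in the gas phase.

Where does the step end? It ends with a -23.2 kcal/mol reaction energy at ωB97M-V/def2-TZVP//B3LYP-D3(BJ)/def2-SVP in the gas phase, in enthalpy, between the separate, relaxed molecules of the two sides.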